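Let us put the reaction on the board: `C[N+:5](=[CH2:3])[CH2-:4].CCC[CH:2]=[CH2:8]>>CCC[C@@H:2]1[CH2:4][N:5](C)[CH2:3][CH2:8]1`. We start from the same two molecules on both paths, `C[N+:5](=[CH2:3])[CH2-:4]` and `CCC[CH:2]=[CH2:8]`. In the first of these, C3 and C4 are the two carbons on N5, and N5 also carries a methyl group. In the second, C2 bears the propyl group and C8 is the methylene end of the alkene. Two bonds form, C3-C8 and C4-C2, and that holds for each path. C3-N5 drops to a single bond, and C8-C2 drops to a single bond. Let us count around the new ring as drawn: N5, C3, C8, C2, C4, five atoms. N5 keeps its methyl group and C2 keeps its propyl group.

The bonds offer no fork at all, so what differs is the shape of the transition state, endo or exo. Path 2 goes through an exo transition state and ends at `CCC[C@H:2]1[CH2:8][CH2:3][N:5](C)[CH2:4]1`. Path 1 goes through an endo transition state and ends at `CCC[C@@H:2]1[CH2:8][CH2:3][N:5](C)[CH2:4]1`. The two product drawings carry the same atoms and the same bonds, and differ in the handedness written at C2. They are mirror images, and the hand drawn is arbitrary, since each path gives both enantiomers.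

That leaves us with some open questions. How long are the two new bonds at each transition state? What barrier does each path have? And where, if anywhere, do the two transition states part company?

Let us take path 2 and its exo structure. The optimised geometry has C3-C8 at 2.52 Å and C4-C2 at 2.52 Å at the transition state of path 2. Now we turn to path 1 and its endo structure, which has C3-C8 at 2.51 Å and C4-C2 at 2.48 Å at the transition state of path 1.

Next we want the heights of these two structures, and first we fix our convention: unless something else is named, barriers are counted from the separated molecules and given in electronic energy, in the gas phase, at ωB97M-V/def2-TZVP//B3LYP-D3(BJ)/def2-SVP. With both structures placed, the barrier in electronic energy above the separated molecules at ωB97M-V/def2-TZVP//B3LYP-D3(BJ)/def2-SVP in the gas phase on path 2, -0.5 kcal/mol, and that on path 1, 0.4 kcal/mol, are about the same. Setting the two side by side, the barrier in electronic energy above the separated molecules at ωB97M-V/def2-TZVP//B3LYP-D3(BJ)/def2-SVP in the gas phase of path 1 and that of path 2 lie 0.9 kcal/mol apart, which counts as about the same. For the verdict, path 2 and path 1 lie too close to name a winner.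

We can still look for what sets the two structures apart, one question at a time. Which distance differs between them? Comparing that bond across the paths, C4-C2 at the transition state of path 1, 2.48 Å, is shorter than that bond at the transition state of path 2, 2.52 Å.

Now we need a convention for progress and charge: the bond orders are of Wiberg's kind, in the IAO basis and the charges are IAO charges, at B3LYP-D3(BJ)/def2-SVP. And the rest of the comparison? The two paths are about the same in the C3-C8 distance, the charge on C3, the charge on C4, the charge on C8 and the charge on C2, all at the transition state.

Next we ask each path on its own how the two new bonds compare. Within path 2, C3-C8 at the transition state of path 2, 2.52 Å, and C4-C2, 2.52 Å, are about the same, and C3-C8 and C4-C2 are about equally far along at the transition state of path 2. Within path 1, C3-C8 at the transition state of path 1, 2.51 Å, and C4-C2, 2.48 Å, are about the same, and C4-C2 and C3-C8 are about equally far along at the transition state of path 1. Where along the reaction do these structures stand? The transition state is early in both paths.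

What about the two products, measured against the starting molecules? The reaction energy in electronic energy between the separate, relaxed molecules of the two sides at ωB97M-V/def2-TZVP//B3LYP-D3(BJ)/def2-SVP in the gas phase on path 2, -73.8 kcal/mol, and that on path 1, -73.8 kcal/mol, are about the same.

One last comparison of the two barriers remains for the board: the barrier in electronic energy above the separated molecules at B3LYP-D3(BJ)/def2-SVP in the gas phase on path 2, -3.2 kcal/mol, and that on path 1, -2.7 kcal/mol, are about the same.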